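Which bonds change in the step `[H]/N=[CH:6]/[NH:7]N/[CH:8]=[N:9]\C>>[H]/N=[CH:6]/[N:9](C)[CH:8]1N[NH:7]1`, and what barrier does the calculation give for it?

The ring of reacting atoms at the saddle point has four members: N7, C8, N9 and C6. What changes in this step is this: two carbon-nitrogen bonds form, a carbon-nitrogen bond breaks and a carbon-nitrogen double bond becomes a single bond; the class of this step holds steps that start from one molecule, taken from a public data set and computed anew, that share one pattern of such changes with it. In the steps of one class the same bonds change and the same ones share an atom; the members have at most 10 non-hydrogen atoms.

The reactant is an open chain. At one end, a nitrogen bearing one hydrogen is double-bonded to C6, which bears one hydrogen and is joined to N7. N7 bears one hydrogen and is bonded to a second nitrogen, unlabelled, which also bears one hydrogen and carries C8. C8 bears one hydrogen and is double-bonded to N9, and N9 closes the chain with its methyl group. In the step, N7-C8 forms, C6-N9 forms and N7-C6 breaks. C8-N9 drops to a single bond. The product holds a new ring of three atoms, made up of C8, N7 and the unlabelled nitrogen. C8 now bears its hydrogen, both ring nitrogens and N9. N9 now bears the methyl group, C8 and C6.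

The two barriers are taken from the minimum at the reactant end of the path; one level serves throughout, B3LYP-D3(BJ)/def2-SVP in the gas phase, for geometries and harmonic frequencies too; in this class one molecule passes through the saddle point. Zero-point energy is what a molecule's vibrations keep at absolute zero; a barrier takes in its change from starting point to saddle point. For this step the calculation gives 80.3 kcal/mol in electronic energy and 78.9 kcal/mol with zero-point energy: its correction is -1.4 kcal/mol. Among 97 steps of this class the correction runs from -3.4 kcal/mol to -1.0 kcal/mol in four cases of five, with -1.9 kcal/mol as its median; the step told here lies inside that range. An estimate for a further step of the class: its electronic barrier with 1.9 kcal/mol taken off, give or take 1.5 kcal/mol; at least four counted steps in five bear that out. What the median correction gives here, 78.4 kcal/mol, misses the computed 78.9 kcal/mol by 0.5 kcal/mol: inside the margin.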